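`CCC[c:5]1[n:11][n:2][cH:10][n:9][n:3]1.[CH:6]#[CH:8]>>CCC[C@:5]12[N:11]=[N:2][C@H:10]([N:9]=[N:3]1)[CH:8]=[CH:6]2`

`CCC[c:5]1[n:11][n:2][cH:10][n:9][n:3]1.C[C:6]#[CH:8]>>CCC[C@:5]12[N:11]=[N:2][C@H:10]([N:9]=[N:3]1)[CH:8]=[C:6]2C`

One class holds both reactions shown: taken from left to right as drawn, either one is a Diels-Alder reaction of an azine with an alkyne.

The methyl member has a methyl group on C6 where the hydrogen member has a hydrogen atom; that is the single change between the two structures. On the left-hand side of each reaction stand two molecules. One is the azine, a six-membered ring of four nitrogens and two carbons. Its ring carbons are C5, which bears a propyl chain, and C10, which bears a hydrogen. The other is the alkyne, with C6 and C8 as its carbons: acetylene in the hydrogen member, propyne in the methyl member. On the right-hand side stands one bicyclic molecule. Its bridgeheads C5 and C10 are joined by three two-atom bridges: N11-N2, N3-N9 and C6-C8. Two bonds are new, C5-C6 and C10-C8, and no link between two atoms is gone. The ring bonds C5-N3, C5-N11, N2-C10 and N9-C10 are single on the right-hand side, and N11-N2 and N3-N9 are double there. C6-C8 is triple on the left-hand side and double on the right-hand side. The methyl group stands on C6 on each side, directly on an atom whose bonds change. On the left-hand side it is next to C8, and on the right-hand side next to C5 and C8.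

The reaction energies compared are electronic ones, for the gas phase; either member's reaction energy is a difference between the separate, relaxed molecules of the two sides: right-hand side less left-hand side; at neither level is a structure relaxed again: reactants and products stand as optimised at B3LYP-D3(BJ)/def2-SVP; lower means further towards the negative; at 1.0 kcal/mol or less apart, two reaction energies are too close to call.

The hydrogen member has a reaction energy of -38.4 kcal/mol at M06-2X/def2-TZVP, the methyl member one of -35.6 kcal/mol; the two differ by 2.8 kcal/mol, with the hydrogen member the lower.

At ωB97M-V/def2-TZVP the hydrogen member shows a reaction energy of -40.4 kcal/mol, the methyl member one of -38.4 kcal/mol; the difference comes to 2.0 kcal/mol, and the lower value belongs to the hydrogen member.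

Subtracting the hydrogen member's reaction energy from the methyl member's gives the energy of a formal exchange: the methyl member's reaction forwards, the hydrogen member's backwards.

The hydrogen member's reaction energy shifts by -2.0 kcal/mol between M06-2X/def2-TZVP and ωB97M-V/def2-TZVP; the methyl member's shifts by -2.8 kcal/mol: the difference goes from +2.8 kcal/mol to +2.0 kcal/mol, a change of 0.8 kcal/mol.

For 100 counted pairs from 84 reactions of the class, the median sizes are 3.1 kcal/mol for the shift of a reaction energy and 0.7 kcal/mol for the change of a difference; in eight pairs out of ten the change stays at 1.0 kcal/mol or less; of 82 pairs with a lower member at M06-2X/def2-TZVP, that member is still the lower at ωB97M-V/def2-TZVP in 74, the other one in none, and the call is too close in 8; this pair is one of the pairs counted for the class.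

If a pair is a new one of this class, estimate the difference at ωB97M-V/def2-TZVP by the one at M06-2X/def2-TZVP; eight times out of ten the two lie within 1.0 kcal/mol; in 74 of the 82 ranked pairs the lower member stays the same; single reaction energies are shifted at least twice as much, 3.1 kcal/mol against 0.7 kcal/mol in the median; whether either level is right in itself, these counts do not say.

This pair: a change of 0.8 kcal/mol in the difference, within the 1.0 kcal/mol that covers eight pairs in ten; and the hydrogen member keeps the lower reaction energy from M06-2X/def2-TZVP to ωB97M-V/def2-TZVP.

How often such an estimate holds was counted on some computed cases of the class; for further cases it may hold less often.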